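`N#C[C:7]#[N+:3][O-:2].COC[C:6](C(=O)OC)=[CH2:1]`

Two bonds form in this reaction: C7-C1 forms, and O2-C6 forms. The partners are `N#C[C:7]#[N+:3][O-:2]` and `COC[C:6](C(=O)OC)=[CH2:1]`, and what they give is `COC[C@@:6]1(C(=O)OC)[O:2][N:3]=[C:7](C#N)[CH2:1]1`.

What can be read off the drawings? In the partner that holds C7, N3 and O2, C7 carries a cyano group and is drawn with a triple bond to N3; N3 has a formal positive charge and O2 a formal negative one. In the alkene partner, C1 is the methylene end of the double bond. C6 is the other end, and it bears both the methyl ester group and the methoxymethyl group.

What becomes of the bonds that are already there? C7-N3 drops to a double bond. C1-C6 drops to a single bond. C7 is joined to C1 and O2 to C6, so a ring closes: the product holds a ring of five atoms, made up of C1, C6, O2, N3 and C7. C6 ends with four different neighbours and is a stereocentre in the drawn product.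

What shape do the reacting atoms take at the saddle point? There they form a ring of five atoms, and the ester carbonyl group is s-cis to the reacting C1-C6 double bond.

Several things stay open. How many stages does the path have? Where on it does the transition state lie? How high is the barrier? How far has each of the two new bonds come at the points that can be inspected?

Two conventions are needed to go on. For the energies, the level is B3LYP-D3(BJ)/def2-SVP in the gas phase and the energies are given in electronic energy, unless something else is named; a barrier is counted from the complex of the two partners. For the bonds, by bond order is meant the Wiberg bond order in the IAO basis.

How many stages are there? In the calculation, the path has a single stage.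

Where do the four atoms of the new bonds stand at the reactant end of the stretch? The things to look at are the two gaps, from C7 to C1 and from O2 to C6, and the energy that goes with them. 1% into the stretch of the path in which the bonds change, the electronic energy at B3LYP-D3(BJ)/def2-SVP in the gas phase stands at 9.6 kcal/mol above the complex of the two partners; C7-C1 is 2.56 Å long (bond order 0.06), O2-C6 is 2.65 Å long (0.04).

Where does the top of the path lie? According to the computed path, the transition state lies at 25% of the stretch of the path in which the bonds change, and judged by how far the bond changes have come, the transition state is early.

How high is that top? The climb comes out as a 13.9 kcal/mol barrier in electronic energy above the complex of the two partners at B3LYP-D3(BJ)/def2-SVP in the gas phase. A single-point energy on the same geometries yields a 15.8 kcal/mol barrier in electronic energy above the complex of the two partners at ωB97M-V/def2-TZVP//B3LYP-D3(BJ)/def2-SVP in the gas phase.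

At what place on the path does each new bond reach the midpoint of its change? For the carbon-carbon bond, C7-C1 is half changed at 38% of the stretch of the path in which the bonds change. For the carbon-oxygen bond, O2-C6 is half changed at 58% of that stretch.

What is left to look at is the product end. There the ring atoms are those of the drawn product, and the same two distances and bond orders tell where each new bond stands. 98% into the stretch of the path in which the bonds change, the electronic energy at B3LYP-D3(BJ)/def2-SVP in the gas phase stands at 27.3 kcal/mol below the complex of the two partners; C7-C1 is 1.53 Å long (bond order 0.97), O2-C6 is 1.64 Å long (0.79).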